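Two amino groups sit on the reacting carbons of the ring in this step, `N[CH:2]1C[C:5]1(N)[OH:8].[NH:6]=[CH2:7]>>N[CH:2](C[C:5](N)=[O:8])[CH2:7][NH2:6]`: one on C2 and one on C5, and C5 also carries the hydroxyl group O8-H8. By its class are meant the steps of two public data sets, computed anew, that share its pattern of bonds formed, broken and changed in order between the same elements. The ring molecule `N[CH:2]1C[C:5]1(N)[OH:8]` is a three-membered carbon ring made of C2, C5 and an unlabelled methylene carbon. C2 bears its amino group and one hydrogen, and C5 bears no hydrogen. The methylene carbon lies next to both C2 and C5 and carries no substituent. The partner `[CH2:7]=[NH:6]` is the simplest imine: C7 is a methylene end with two hydrogens, doubly bonded to N6, and N6 bears one hydrogen. It carries no other group.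

Now the bonds. H8 is the hydrogen on O8, and it moves across to N6: O8-H8 breaks and N6-H8 forms. C2-C5 breaks, and this opens the three-membered ring. C2-C7 forms, a new carbon-carbon bond that joins the imine carbon to the ring carbon bearing one hydrogen. C5-O8 rises to a double bond. C7-N6 drops to a single bond. Two bonds form and two break in the same step. At the saddle point the reacting atoms C2, C5, O8, H8, N6 and C7 form a ring of six atoms. The product `[NH2:6][CH2:7][CH:2](N)C[C:5](N)=[O:8]` is an open chain: C5 is now an amide carbon, C2 carries the new branch C7, and N6 is a primary amino group on the methylene carbon C7.

Electronic energies in the gas phase, barriers from the separated molecules; both levels on geometries from B3LYP-D3(BJ)/def2-SVP. The barrier of this step: 26.3 kcal/mol at M06-2X/def2-TZVP; 27.8 kcal/mol at ωB97M-V/def2-TZVP; the move, +1.5 kcal/mol. For that change the class's median is +0.6 kcal/mol over 130 steps computed alike; eight of ten lie between -0.6 kcal/mol and +1.4 kcal/mol; this step lies over the upper end of that span. For a next step of this class computed alike: add the class's median to the barrier at M06-2X/def2-TZVP and allow for 1.2 kcal/mol: in eight of ten or more of these steps the sum lay that near the barrier at ωB97M-V/def2-TZVP. On this step itself 26.3 kcal/mol with the median added gives 26.9 kcal/mol, 0.9 kcal/mol from the 27.8 kcal/mol at ωB97M-V/def2-TZVP: within that allowance; that allowance is the span's longer side: a step can lie beyond the nearer end of the span and within the allowance; without the median added the miss is 1.5 kcal/mol; this step is one of the 130 steps counted.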